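`C[N:2]=[N+:4]=[N-:3].COC(=O)O[CH:8]=[CH2:1]`

Question: what does the group on C8 do to the barrier of the cycloaddition of methyl azide onto a monosubstituted alkene, and what differs at the transition state?

Answer: The reaction of the methoxycarbonyloxy member is drawn as `C[N:2]=[N+:4]=[N-:3].COC(=O)O[CH:8]=[CH2:1]>>COC(=O)O[C@H:8]1[N:3]=[N:4][N:2](C)[CH2:1]1`. The azide `C[N:2]=[N+:4]=[N-:3]` carries its methyl group on N2, N4 is the central nitrogen and N3 is the end that carries no group. C1 is the methylene end of the alkene and C8 is the end that bears the substituent. In `COC(=O)O[CH:8]=[CH2:1]` an oxygen of the carbonate sits directly on C8. In the dimethylcarbamoyl member, `CN(C)C(=O)[CH:8]=[CH2:1]`, the carbonyl carbon of the amide sits directly on C8. Nothing else differs between the two reactions. Two bonds form, N2-C1 and N3-C8, and a ring of five atoms closes. The varied group stands on an atom that gains a bond.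

From these structures the forecaster reasoned that the amide would pull down the empty orbital of the alkene and polarize it. It expected the orbital gap to the azide to stay narrow and the barrier to come out low. The forecaster argued that the carbonate oxygen would be a weak lone-pair donor, since its lone pair would also be drawn into the adjacent carbonyl. It expected the empty orbital of that alkene to stay high and the match with the azide to be poorer in both directions. The forecaster concluded that the dimethylcarbamoyl member would have the lower barrier, and it guessed a size for the gap between the two.

Unless something else is named, barriers are counted from the separated molecules and given in electronic energy, in the gas phase, at ωB97M-V/def2-TZVP//B3LYP-D3(BJ)/def2-SVP. The blind forecast that the dimethylcarbamoyl member would have the lower barrier holds: the barrier in electronic energy above the separated molecules at ωB97M-V/def2-TZVP//B3LYP-D3(BJ)/def2-SVP in the gas phase for the dimethylcarbamoyl member, 13.2 kcal/mol, is lower than that for the methoxycarbonyloxy member, 20.8 kcal/mol. In the calculation, the barrier in electronic energy above the separated molecules at ωB97M-V/def2-TZVP//B3LYP-D3(BJ)/def2-SVP in the gas phase of the methoxycarbonyloxy member lies 7.6 kcal/mol above that of the dimethylcarbamoyl member. For the size of that gap, the blind forecast of 2.5 kcal/mol for the gap by which the dimethylcarbamoyl member would lie below the other, both barriers taken in electronic energy above the separated molecules at ωB97M-V/def2-TZVP//B3LYP-D3(BJ)/def2-SVP in the gas phase, came out 5.1 kcal/mol too small.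

Now to the two transition states. By bond order is meant the Wiberg bond order in the IAO basis, by charge the IAO charge, at B3LYP-D3(BJ)/def2-SVP. The transition state is early in both members.

The varied group stands on C8, and the bond to look at next is N3-C8. N3-C8 at the transition state of the methoxycarbonyloxy member, 2.17 Å, is shorter than that bond at the transition state of the dimethylcarbamoyl member, 2.27 Å. The partner bond at the methylene end is N2-C1. N2-C1 at the transition state of the methoxycarbonyloxy member, 2.11 Å, is longer than that bond at the transition state of the dimethylcarbamoyl member, 2.04 Å. Inside each member the two forming bonds can then be set side by side. N3-C8 at the transition state of the methoxycarbonyloxy member, 2.17 Å, is longer than N2-C1, 2.11 Å, and N2-C1 and N3-C8 are about equally far along at the transition state of the methoxycarbonyloxy member. For the other member, N2-C1 at the transition state of the dimethylcarbamoyl member, 2.04 Å, is shorter than N3-C8, 2.27 Å.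

The charges on the reacting atoms come next, beginning at C8, the atom that carries the group. The charge on C8 at the transition state of the dimethylcarbamoyl member, -0.23 e, is more negative than that at the transition state of the methoxycarbonyloxy member, 0.03 e. At the methylene end, the charge on C1 at the transition state of the dimethylcarbamoyl member, -0.21 e, is more positive than that at the transition state of the methoxycarbonyloxy member, -0.28 e. On the azide, the charge on N3 at the transition state of the methoxycarbonyloxy member, -0.19 e, is more negative than that at the transition state of the dimethylcarbamoyl member, -0.16 e, and the charge on N2 at the transition state of the dimethylcarbamoyl member, -0.17 e, and that at the transition state of the methoxycarbonyloxy member, -0.18 e, are about the same.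

Where the step ends is the remaining question. The reaction energy in electronic energy between the separate, relaxed molecules of the two sides at ωB97M-V/def2-TZVP//B3LYP-D3(BJ)/def2-SVP in the gas phase for the methoxycarbonyloxy member, -31.6 kcal/mol, is higher than that for the dimethylcarbamoyl member, -33.2 kcal/mol. One further comparison of the barriers belongs here. The barrier in electronic energy above the separated molecules at B3LYP-D3(BJ)/def2-SVP in the gas phase for the dimethylcarbamoyl member, 8.0 kcal/mol, is lower than that for the methoxycarbonyloxy member, 14.6 kcal/mol.

Does the N2-C1 distance at the transition state go along with the barrier in this pair?

In this pair the lower barrier in electronic energy above the separated molecules at ωB97M-V/def2-TZVP//B3LYP-D3(BJ)/def2-SVP in the gas phase goes with the shorter N2-C1 distance at the transition state.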